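`C[Si](C)(C)[N:8]=[N+:7]=[N-:6].OC[C:9]#[CH:5]`

Two bonds have to be made, N8-C5 and N6-C9, in this reaction: `C[Si](C)(C)[N:8]=[N+:7]=[N-:6].OC[C:9]#[CH:5]>>C[Si](C)(C)[n:8]1[n:7][n:6][c:9](CO)[cH:5]1`. The step drawn here, read from left to right, is a 1,3-dipolar cycloaddition of an azide to an alkyne.

On the left stands trimethylsilyl azide, `C[Si](C)(C)[N:8]=[N+:7]=[N-:6]`. Its silicon carries three methyl groups and is bonded to N8, the start of a chain of three nitrogens, with a formal plus charge on the middle atom N7 and a formal minus charge on the end atom N6. Its partner is propargyl alcohol, `[CH:5]#[C:9]CO`. There C5 is the alkyne carbon that carries a hydrogen, and C9 is the alkyne carbon that carries the hydroxymethyl group. On the right stands a single molecule, the triazole `C[Si](C)(C)[n:8]1[cH:5][c:9](CO)[n:6][n:7]1`, with a ring of five atoms: N8, N7, N6, C9 and C5. The new bond N8-C5 joins the nitrogen bearing the silyl group to the carbon bearing the hydrogen. The new bond N6-C9 joins the formerly negative end nitrogen to the carbon bearing the hydroxymethyl group. No pair of bonded atoms comes apart. C5-C9, a triple bond in the alkyne, and N8-N7, a double bond in the azide, are both ring bonds of the product, which is drawn with no formal charges.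

A reaction energy is the difference between the separate, relaxed molecules of the two sides; all energies are electronic energies in the gas phase; only the level of the energy changes: the geometries are those of B3LYP-D3(BJ)/def2-SVP. The reaction energy of this step is -69.8 kcal/mol at B3LYP-D3(BJ)/def2-SVP, -61.1 kcal/mol at B3LYP-D3(BJ)/def2-TZVP; the shift is +8.7 kcal/mol. Among the 427 steps counted for this class, shifts run from +7.1 kcal/mol to +9.3 kcal/mol in eight cases of ten, with a median of +8.2 kcal/mol; among those counted, this step lies inside that span. Given a further step of the class, its reaction energy at B3LYP-D3(BJ)/def2-SVP plus 8.2 kcal/mol stands for the one at B3LYP-D3(BJ)/def2-TZVP; the margin is 1.1 kcal/mol, as far as that span reaches from the median; it is the shift's spread that the margin measures: how near either level comes to the true value is another matter. Applied to this step, the rule turns -69.8 kcal/mol into -61.6 kcal/mol (plus 8.2 kcal/mol); the calculation at B3LYP-D3(BJ)/def2-TZVP has -61.1 kcal/mol; 0.5 kcal/mol apart, inside the margin.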